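`[CH2:5]1[N:3]([C:4](=[O:2])[O:1][CH3:7])[CH2:6]CC2(C1)CN=C1c3c(cc(cc3)Br)S/C(=N\[H])N1C2`

Start with the bond C4-N3, the axis of this motion, which ties the carbonyl carbon of a methyl carbamate to the nitrogen of a saturated ring. Here is the whole molecule: `[CH2:5]1[N:3]([C:4](=[O:2])[O:1][CH3:7])[CH2:6]CC2(C1)CN=C1c3c(cc(cc3)Br)S/C(=N\[H])N1C2`

No bond forms or breaks: this is a turn about the carbon-nitrogen bond of a carbamate. On C4 you find the carbonyl oxygen O2 and the methoxy oxygen O1, and on N3 you find the ring carbons C5 and C6. Which atoms mark the turn? In the form it leaves C5 stands on the side of O2, and in the form it reaches C6 does. C5 and C6 are alike in the drawing, so any gap between the ends comes from the shape of the rest. Both geometries and energies come from OrbMol v2, a neural network potential.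

A forecaster studied the drawing and reasoned outward from the bond. The forecaster saw that the nitrogen fed electron density into the carbonyl, giving C4-N3 part of the character of a double bond, and judged that losing this overlap on turning accounted for almost the whole barrier. The methoxy oxygen O1 fed the same carbonyl and competed with N3, which pointed to a barrier below that of a comparable amide. The fused system, with its bromoarene, sulfur and imine, seemed too remote to touch the carbamate, so the forecaster put the two end forms almost level. Crowding of the carbonyl group by the ring methylenes counted for little, and the twist relieved it enough to trim the barrier a touch. At the saddle point the forecaster pictured N3 puckering, with its lone pair standing across the carbonyl pi system, and favoured whichever saddle best limited repulsion with the oxygen lone pairs. With the overlap gone, the axis was to stretch toward an ordinary single bond between nitrogen and a carbonyl carbon.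

What does the turn cost? Gas-phase electronic energy is meant, measured from the starting form. On that scale the turn costs a barrier of 15.0 kcal/mol. The path started from a single starting conformer. The guess for the barrier, 15.5 kcal/mol, turned out 0.5 kcal/mol too high. How do the two ends compare? End minus start comes to 0.0 kcal/mol, and the two count as level.

What does the bond itself do? At the saddle point C4-N3 stands at 1.42 Å; it is 1.35 Å in the form it leaves and 1.35 Å in the form it reaches. On the axis at the saddle point the forecaster gave 1.44 Å, which is 0.02 Å too long. What about N3? The total of the bond angles around N3 goes from 360° in the form it leaves to about 335° in the transition state and to 360° in the form it reaches. At the transition state C5 and C6 straddle the carbonyl plane and lean toward O2. Only one of the two ways over the top was computed.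

How do the ring carbons travel? The torsion O2-C4-N3-C6 moves from about -175° in the form it leaves to 63° in the transition structure and to about 0° in the form it reaches. At the saddle point the torsion O2-C4-N3-C5 comes to -62°; it is about 0° in the form it leaves and about -175° in the form it reaches. And the carbonyl group around the axis? C4-O1 is 1.33 Å at the transition state, against 1.35 Å in the form it leaves and 1.35 Å in the form it reaches. C4-O2 moves from 1.21 Å through 1.20 Å in the transition state to 1.21 Å. The departure from flat about O1-C4 is about 0° at all three points. The potential mimics ωB97M-V in def2-TZVPD.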